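`CC(=O)[N-:3][N+:2](C)=[CH2:8].CNC(=O)[CH:9]=[CH2:4]`

Four bonds have to be looked at, C8-C9, N3-C4, C8-N2 and C9-C4, in the reaction `CC(=O)[N-:3][N+:2](C)=[CH2:8].CNC(=O)[CH:9]=[CH2:4]>>CNC(=O)[C@@H:9]1[CH2:8][N:2](C)[N:3](C(C)=O)[CH2:4]1`. As drawn, from left to right, this step is a 1,3-dipolar cycloaddition of an azomethine imine to an alkene.

What are the two molecules on the left? The azomethine imine `[CH2:8]=[N+:2](C)[N-:3]C(C)=O` carries a positive formal charge on N2 and a negative formal charge on N3, and its carbon end C8 is a methylene group doubly bonded to N2. The alkene `[CH2:4]=[CH:9]C(=O)NC` has C9 doubly bonded to C4, a methylene end.

What stands on the right? The product `CNC(=O)[C@@H]1CN(C)N(C(C)=O)C1` is one molecule, and its ring has five members: three carbons and two neighbouring nitrogens. Both nitrogens are neutral as drawn.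

Which bonds are new, and which are gone? C8-C9 forms, joining the carbon end of the azomethine imine to the substituted alkene carbon. N3-C4 forms, joining the negatively charged nitrogen to the methylene end of the alkene. On the drawing, C8-N2 drops to a single bond, and C9-C4 drops to a single bond.

What sits at the reacting atoms? N3 bears an acetyl group, and N2 bears a methyl group. C9 bears the methylcarbamoyl group and one hydrogen, and it is a stereocentre in the product, drawn as one configuration. C8 and C4 each bear two hydrogens.

A reaction energy here is the product side's energy less the reactant side's, taken between the separate, relaxed molecules of the two sides; in this class two molecules become one; geometries, harmonic frequencies and energies are all computed at B3LYP-D3(BJ)/def2-SVP in the gas phase; each species counts as an ideal gas at 1 atm, 298.15 K. The correction of this step is +19.7 kcal/mol: its reaction energy is -47.4 kcal/mol in electronic energy and -27.7 kcal/mol in free energy. +15.8 kcal/mol is the entropy term by itself: two freely moving molecules have become one, which trades translation and rotation for vibration; the rest of the correction, +3.9 kcal/mol, is zero-point energy and thermal enthalpy.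

Leaving the class aside and counting all 22,021 computed steps in which two molecules become one, none larger than 28 non-hydrogen atoms, the median correction is +18.1 kcal/mol, four in five from +16.1 kcal/mol to +19.7 kcal/mol; for a similar step of a class not counted here: add 18.1 kcal/mol to its electronic reaction energy; margin 2.0 kcal/mol. The margin is too narrow for some kinds of joining, though, whose correction is only about 15 kcal/mol.

Set apart as this class, 238 counted steps show a median correction of +18.7 kcal/mol, with +17.7 kcal/mol to +19.7 kcal/mol for four in five; the step told here stands at the upper end of that range. On a further step of the class the estimate of the reaction energy in free energy is its electronic reaction energy plus 18.7 kcal/mol, give or take 1.0 kcal/mol (how far that range reaches from its median); a margin here is on the correction alone, not on the reaction energy's own accuracy.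

Worked on this step, the rule by the count of molecules gives -29.3 kcal/mol; computed: -27.7 kcal/mol; 1.6 kcal/mol apart, inside the count's margin of 2.0 kcal/mol. The class's rule yields -47.4 kcal/mol plus 18.7 kcal/mol, that is -28.7 kcal/mol, and leaves 1.0 kcal/mol to the computed -27.7 kcal/mol: inside the class's margin of 1.0 kcal/mol; of the two the class's rule lands nearer.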